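Bonds to make and break in `CCS[CH:10]=[CH2:2].FC(F)(F)[C:8](=[O:9])[O:3][OH:1]>>CCS[C@@H:10]1[CH2:2][O:1]1.FC(F)(F)[C:8]([OH:9])=[O:3]`: C2-O1, C10-O1 and H1-O9 form, O1-H1 and O1-O3 break. That makes three new bonds and two lost, all in the same step. The remaining bonds on my list keep their atoms and change order: C2-C10 drops to a single bond, C8-O9 drops to a single bond, and O3-C8 rises to a double bond.

Now the atoms. One reactant is `[CH2:2]=[CH:10]SCC`, ethyl vinyl sulfide: the sulfur carries an ethyl group and a vinyl unit, C10 is the vinyl carbon bonded to sulfur, and C2 is the methylene end. The other is `[O:9]=[C:8]([O:3][OH:1])C(F)(F)F`, trifluoroperacetic acid. In it C8 is the carbonyl carbon bearing the trifluoromethyl group, O9 is its carbonyl oxygen, O3 is the oxygen on C8 that starts the peroxy chain, and O1 is the end of that chain, with H1 on it.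

Walking forward from there: O1 starts out bonded to O3 and H1 and ends up bonded to C2 and C10, so it bridges the two former vinyl carbons. The product `CCS[C@@H:10]1[CH2:2][O:1]1` has a three-membered ring of two carbons and one oxygen, with the ethylthio group on one ring carbon. H1 leaves O1 and lands on O9. What remains of the peracid is `[O:3]=[C:8]([OH:9])C(F)(F)F`, trifluoroacetic acid, and the two oxygens on C8 have swapped roles: O3 is now the carbonyl oxygen, and O9 now carries the former H1. The ethyl group, the sulfur and the trifluoromethyl group keep all their bonds as drawn.

How high is the barrier for this step?

Each number in a solvent rests on single points at the gas-phase geometries, in electronic energy at B3LYP-D3(BJ)/def2-SVP, and is set against the gas phase; the barrier is counted from the complex of the two partners; up to 0.5 kcal/mol counts as about the same.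

The calculation gives this step a barrier of 13.6 kcal/mol in the gas phase.

Four of the changing bonds meet at O1.

In the conductor-like model acetonitrile lowers the barrier by 3.2 kcal/mol and toluene lowers it by 1.7 kcal/mol.

In SMD acetonitrile lowers the barrier by 2.9 kcal/mol and toluene lowers it by 1.5 kcal/mol.

Two others meet at C8, namely O3-C8 and C8-O9.

Which of the two continuum models is used, the conductor-like one or SMD, moves the barrier by no more than 0.5 kcal/mol for either solvent.

Charges are IAO charges.

The named atoms are C2 and C10 of the vinyl unit, O1 and H1 at the end of the peroxy chain, O3 next to C8, and C8 with its O9: at them C2-O1, C10-O1 and H1-O9 form, O1-H1 and O1-O3 break, C2-C10 and C8-O9 drop to a single bond, and O3-C8 rises to a double bond.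

Signs aside, the named atoms bear about as much charge at the transition state as at the reactant end of the path.

Take 100 steps computed alike whose named atoms bear about as much charge, signs aside, at the transition state: acetonitrile in the conductor-like model lowers the barrier in 47 of them, leaves it about the same in 35 and raises it in 18; this step is among the 47 with the lower barrier; in SMD acetonitrile lowers this step's barrier.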